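A: The forecaster had only the drawn structures, the list of bonds that change, the method and the medium. It saw no energy and no geometry. The reactant is `CC1N[NH:5][CH:9]1[CH:7]=[C:3]=[O:6]`, a four-membered ring with two nitrogen atoms, and C9 of that ring carries the ketene chain through C7.

B: And the product?

A: `CC1[CH:9]=[CH:7][C:3](=[O:6])[NH:5]N1`, a six-membered ring. N5-C3 forms and N5-C9 breaks. The nitrogen moves from one end of the three-carbon chain to the other, and the reacting atoms N5, C9, C7 and C3 make a ring of four atoms at the saddle point.

B: How did the forecaster argue toward a geometry?

A: The forecaster pictured the lone pair of N5 attacking the ketene carbon while the ring bond lets go. It expected both bonds to change in one roughly even motion. The forecaster thought the breaking bond would be the longer of the two, since it judged that bond already weakened by its small ring. It reasoned that the forming bond would be drawn in by an eager ketene carbon.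

B: And the position of the saddle point along the path?

A: The forecaster expected a strongly energy-releasing reaction to pull the saddle point toward the reactant side. It reasoned that the need to sever a bond from nitrogen to a saturated carbon would push it back. Its guess was therefore central. The forecaster thought the stretching of that bond and the contortion of the ring would be the costly parts of the barrier.

B: Start with the geometry, then. What does the new bond look like at the saddle point?

A: The calculation gives an N5-C3 distance of 1.61 Å at the transition state, on its way to an N5-C3 distance of 1.37 Å at the product end of the path. On this length: the blind forecast of 1.95 Å for N5-C3 at the transition state is 0.34 Å longer than the calculated value.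

B: And the ring bond that opens?

A: It starts from an N5-C9 distance of 1.50 Å at the reactant end of the path, and the calculation gives an N5-C9 distance of 1.86 Å at the transition state. On this length: the forecast of 2.05 Å for N5-C9 is 0.19 Å longer than the calculated value.

B: How far have the two bonds come in bond order?

A: A word on the scheme: bond orders are Wiberg bond orders in the IAO basis and charges are IAO charges, at B3LYP-D3(BJ)/def2-SVP. By that count N5-C3 has made 62% of its change in bond order at the transition state, and N5-C9 has made 41% of its change in bond order. The two bonds change less evenly than the forecaster expected, with N5-C3 ahead. For the pair, the two forming and breaking bonds have made 52% of their change in bond order on average. On the position: the blind forecast that the transition state would be central holds: the transition state is central.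

B: Is there any stop along the way?

A: According to the calculation, the path runs in one stage.

B: Now the energies. How are they counted?

A: The convention: barriers are counted from the minimum at the reactant end of the path; unless something else is named they are given in electronic energy, in the gas phase, at ωB97M-V/def2-TZVP//B3LYP-D3(BJ)/def2-SVP. The calculation gives a reaction energy in electronic energy between the minima at the two ends of the path at ωB97M-V/def2-TZVP//B3LYP-D3(BJ)/def2-SVP in the gas phase that comes to -46.9 kcal/mol.

B: And the height of the climb?

A: The calculation gives a 26.0 kcal/mol barrier in electronic energy above the minimum at the reactant end of the path at B3LYP-D3(BJ)/def2-SVP in the gas phase. On the same geometries it gives a 32.0 kcal/mol barrier in electronic energy above the minimum at the reactant end of the path at M06-2X/def2-TZVP//B3LYP-D3(BJ)/def2-SVP in the gas phase. The third method gives a 30.5 kcal/mol barrier in electronic energy above the minimum at the reactant end of the path at ωB97M-V/def2-TZVP//B3LYP-D3(BJ)/def2-SVP in the gas phase. On the barrier: the blind forecast of 27.0 kcal/mol for the barrier in electronic energy above the minimum at the reactant end of the path at ωB97M-V/def2-TZVP//B3LYP-D3(BJ)/def2-SVP in the gas phase lies 3.5 kcal/mol under the calculated value.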